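`C[Si](C)(C)O[CH2:4][C:2][Cl:6]`

You have two bonds to deal with here, H4-C2 to form and H4-C4 to break, in the step drawn as `C[Si](C)(C)O[CH2:4][C:2][Cl:6]>>C[Si](C)(C)O/[CH:4]=[CH:2]\[Cl:6]`. As drawn, from left to right, this step is a 1,2-shift of hydrogen in a singlet carbene. What is the molecule on the left? It is `C[Si](C)(C)O[CH2:4][C:2][Cl:6]`, a trimethylsilyl ether whose oxygen stands on C4, the carbon that holds H4 and a second hydrogen. Its neighbour C2 is the carbene carbon, with Cl6 as its one substituent. And on the right? There you have `C[Si](C)(C)O/[CH:4]=[CH:2]\[Cl:6]`, a silyl enol ether. Which bond is new on that side? H4-C2 forms, joining the carbene carbon to the hydrogen that C4 held on the left. Which bond is gone? H4-C4 breaks. What happens between the two carbons? C4-C2 rises to a double bond. Across that double bond, as drawn, the oxygen on C4 and Cl6 stand on the same side. Everything here is at B3LYP-D3(BJ)/def2-SVP in the gas phase, the geometries and harmonic frequencies too; in this class one molecule becomes another; a reaction energy here is the product side's energy less the reactant side's, taken between the reactant and the product, each at its lowest located minimum. This step's reaction energy: -63.9 kcal/mol in electronic energy, -62.1 kcal/mol with zero-point energy; the correction is +1.8 kcal/mol. Zero-point energy is what vibrations hold even at absolute zero; the number of molecules stays the same, so no free motion is traded for vibration: the correction comes from vibrations that have grown stiffer or softer. For the 14,077 computed steps of whatever class in which one molecule becomes another, the largest with 26 non-hydrogen atoms, around a median of 0.0 kcal/mol, four in five of the corrections lie from -0.9 kcal/mol to +1.8 kcal/mol; for a step whose class is not counted, that gives: the electronic reaction energy as it stands, margin 1.8 kcal/mol. Set apart as this class, 117 counted steps show a median correction of +1.6 kcal/mol, with +0.8 kcal/mol to +2.0 kcal/mol for four in five; this step's own correction lies inside that range. For a further step of the class: add 1.6 kcal/mol to its electronic reaction energy to obtain the one with zero-point energy; margin 0.8 kcal/mol, as far as that range reaches from the median; what the margin covers is the correction's spread, not the error of a reaction energy. Here the rule by the count of molecules leaves -63.9 kcal/mol as it stands, and the calculation gives -62.1 kcal/mol: a gap of 1.8 kcal/mol, inside that rule's margin of 1.8 kcal/mol. Worked with the class's median, -63.9 kcal/mol plus 1.6 kcal/mol comes to -62.3 kcal/mol, 0.2 kcal/mol from the computed -62.1 kcal/mol, inside the class's margin of 0.8 kcal/mol; the nearer estimate is the class's.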